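Student: When people quote the barrier for this azide rearrangement, which number do they mean, and how many numbers could it be?

Tutor: Look at the drawing first. In `COC[CH2:4][C:3](=O)[N:7]=[N+:2]=[N-:6]` the carbonyl carbon C3 carries the azide chain through N7, which is joined to N2, and N2 is joined to the terminal N6. The other carbon neighbour of C3 is the methylene carbon C4, and C4 bears a methoxymethyl group. The C4-C3 bond breaks and the N7-N2 bond breaks, and a new C4-N7 bond forms in the same step. What leaves is `N#N`, and what remains is the isocyanate `COCCN=C=O`.

Someone who saw only these structures could already reason about the energies, and a forecaster did. The forecaster reasoned that a primary carbon such as C4 was a modest migrating group, so the barrier should sit toward the upper end for this kind of rearrangement. The forecaster judged the ether oxygen too remote to help. The forecaster argued that the strong new carbon-nitrogen bond and the incipient triple bond of dinitrogen should ease the barrier. For the overall energy, the forecaster reasoned that dinitrogen was exceptionally stable and that a strong cumulated carbon-nitrogen bond replaced a weaker carbon-carbon bond. It expected a strongly exothermic reaction.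

Now we need a convention for the energies: the level is ωB97M-V/def2-TZVP//B3LYP-D3(BJ)/def2-SVP in the gas phase and the energies are given in electronic energy, unless something else is named; a barrier is counted from the reactant at its lowest located minimum. Counted that way, the calculation gives a 28.9 kcal/mol barrier in electronic energy above the reactant at its lowest located minimum at ωB97M-V/def2-TZVP//B3LYP-D3(BJ)/def2-SVP in the gas phase. The blind forecast of 28.0 kcal/mol for the barrier in electronic energy above the reactant at its lowest located minimum at ωB97M-V/def2-TZVP//B3LYP-D3(BJ)/def2-SVP in the gas phase lies 0.9 kcal/mol under the calculated value and counts as a hit. For the whole step, the calculation arrives at a -53.3 kcal/mol reaction energy in electronic energy between the separate, relaxed molecules of the two sides at ωB97M-V/def2-TZVP//B3LYP-D3(BJ)/def2-SVP in the gas phase. The blind forecast of -42.0 kcal/mol for the reaction energy in electronic energy between the separate, relaxed molecules of the two sides at ωB97M-V/def2-TZVP//B3LYP-D3(BJ)/def2-SVP in the gas phase lies 11.3 kcal/mol over the calculated value.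

So much for one way of quoting it. Your question really begins with the starting point of the count. The path itself sets out from a minimum of its own. Counted from there, the same saddle point carries a 27.4 kcal/mol barrier in electronic energy above the minimum at the reactant end of the path at ωB97M-V/def2-TZVP//B3LYP-D3(BJ)/def2-SVP in the gas phase.

Next, keep the structures and change the method used for the energy. On the geometries optimised at B3LYP-D3(BJ)/def2-SVP, the saddle point's and those of the minima on both sides, the barrier in electronic energy above the reactant at its lowest located minimum in the gas phase comes to 36.7 kcal/mol at B3LYP-D3(BJ)/def2-SVP, 31.6 kcal/mol at B3LYP-D3(BJ)/6-31G(d), 32.4 kcal/mol at M06-2X/def2-TZVP, 33.9 kcal/mol at ωB97X-D/def2-TZVP and 28.9 kcal/mol at ωB97M-V/def2-TZVP. Each of these can also be read as a shift from the first entry in that list. Set against B3LYP-D3(BJ)/def2-SVP, B3LYP-D3(BJ)/6-31G(d)//B3LYP-D3(BJ)/def2-SVP lowers the barrier, counted from the reactant at its lowest located minimum, by 5.1 kcal/mol, both in electronic energy in the gas phase. In the same way, set against B3LYP-D3(BJ)/def2-SVP, M06-2X/def2-TZVP//B3LYP-D3(BJ)/def2-SVP lowers the barrier, counted from the reactant at its lowest located minimum, by 4.4 kcal/mol, both in electronic energy in the gas phase. Likewise, set against B3LYP-D3(BJ)/def2-SVP, ωB97X-D/def2-TZVP//B3LYP-D3(BJ)/def2-SVP lowers the barrier, counted from the reactant at its lowest located minimum, by 2.8 kcal/mol, both in electronic energy in the gas phase.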